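What did the forecaster have to work with? The drawn structures, the list of changing bonds and the question asked. It saw no computed energy, length or bond order.

What do the structures say? The reactant is `[H]/N=[C:2](\[NH2:7])[CH:9](C)C[C:6](O)=[O:3]`. It carries an amidine group on C9 and a carboxylic acid group whose carbon is C6, with one methylene carbon between C9 and C6. The products are `C[CH:9]1C[C:6]1(O)[OH:3]` and `N=[C:2]=[NH:7]`. Between the two sides C9-C6 forms and closes a three-membered carbon ring, and O3-H7 forms. C9-C2 breaks, and N7-H7 breaks. In the drawn structures C6-O3 drops to a single bond and C2-N7 rises to a double bond.

How high did the forecaster think the barrier would be? The forecaster reasoned that both stabilised groups of the reactant would be destroyed. It expected the barrier to be raised by three things: the breaking of a strong carbon-carbon bond, a carboxyl carbon that should be a poor electrophile, and a small ring that should close with poor orbital overlap.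

Where did it expect the hydrogen to be? The forecaster argued that the amino group would be a weak acid and the carbonyl oxygen a weak base. It reasoned that H7 would move only once charge had built up on the departing fragment and on O3. The forecaster concluded that the transition state should look like the products, so H7 should sit largely on O3. The new bond to oxygen was expected to be nearly complete, and the old bond to nitrogen was expected to be stretched to a weak contact. The forecaster judged the transition state to be late.

Bond orders (Wiberg, IAO basis) and IAO charges are ours, at B3LYP-D3(BJ)/def2-SVP on the geometries of the RGD1 data set. The saddle point and the energies are that set's own: electronic energies at B3LYP-D3/TZVP in the gas phase, each side as the set optimised it, each molecule on its own. The set assigned the saddle point to this reaction with a trained classifier, and it reports no path followed from it at a DFT level.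

Where is the hydrogen at the saddle point? The reacting atoms form a ring of six there, and the optimised structure has O3-H7 at 1.17 Å at the transition state. On this distance, the forecast of 1.05 Å for O3-H7 came out 0.12 Å too short, which counts as a hit. On the nitrogen side the geometry shows N7-H7 at 1.27 Å. The forecast of 1.60 Å for N7-H7 came out 0.33 Å too long.

What of the carbon skeleton? The same structure has C9-C6 at 1.93 Å and C9-C2 at 2.46 Å. For the two forming bonds, the bond order of C9-C6 at the transition state, 0.47, and that of O3-H7, 0.44, are about the same. For the two breaking bonds, the bond order of C9-C2 at the transition state, 0.26, is smaller than that of N7-H7, 0.44.

How far has each bond come? On the breaking pair: C9-C2 has made 73% of its change in bond order at the transition state, and N7-H7 has made 51% of its change in bond order. On the forming pair: C9-C6 has made 51% of its change in bond order, and O3-H7 has made 51% of its change in bond order. Over all of them, the four forming and breaking bonds have made 57% of their change in bond order on average. As to the look of the saddle point, the blind forecast that the transition state would be late does not hold: the saddle point is central.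

How do the two sides compare in energy? The calculation finds a 59.3 kcal/mol reaction energy. The way back has a reverse barrier of 34.2 kcal/mol above the separate products.

How high is the barrier? The forward direction has a barrier of 93.5 kcal/mol above the reactant. Against this value, the blind forecast of 88.0 kcal/mol for the barrier came out 5.5 kcal/mol too low.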